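Question: what does it do to the barrier and to the transition state of `C[C:4](=O)[O:9]/[CH:6]=[C:1](/c1ccncc1)[C:8](C)=[O:5]>>C[C:4](=O)[O:5]/[C:8](C)=[C:1](/c1ccncc1)[CH:6]=[O:9]` when the 4-pyridyl group on C1 gives way to the cyanomethyl group of `C[C:4](=O)[O:9]/[CH:6]=[C:1](/CC#N)[C:8](C)=[O:5]>>C[C:4](=O)[O:5]/[C:8](C)=[C:1](/CC#N)[CH:6]=[O:9]`?

Answer: O5-C4 has to form and O9-C4 has to break, in the same step, and with them the acetyl group on C4 passes from O9 to O5. Along the chain O5, C8, C1, C6, O9, the drawing shows C8-C1 and C6-O9 each rising to a double bond, while O5-C8 and C1-C6 each drop to a single bond.

The one change sits on C1, which carries the 4-pyridyl group in one member and the cyanomethyl group in the other. C1 is an end of neither O5-C4 nor O9-C4. It is bonded to C8, which bears O5, and to C6, which bears O9, and it stands two bonds from each of these oxygens. The varied group stays attached to C1 from start to finish.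

What is open can be put as questions. How high is the barrier of each member? At the transition state, how far has O5-C4 come, how far O9-C4, and what charges sit on O5, O9 and C4? Where does each member end, counted from its reactant?

The barrier comes next. Unless something else is named, an energy here is an electronic energy at ωB97M-V/def2-TZVP on geometries from B3LYP-D3(BJ)/def2-SVP in the gas phase, and a barrier is counted from the reactant at its lowest located minimum. In the calculation, going from the cyanomethyl member to the 4-pyridyl member lowers the barrier in electronic energy above the reactant at its lowest located minimum at ωB97M-V/def2-TZVP//B3LYP-D3(BJ)/def2-SVP in the gas phase by 2.6 kcal/mol, from 20.0 kcal/mol to 17.4 kcal/mol.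

Now the transition state of each member. By bond order is meant the Wiberg bond order in the IAO basis, by charge the IAO charge, at B3LYP-D3(BJ)/def2-SVP. The questions go to O5-C4, the new bond at the oxygen on C8, then to O9-C4, the bond lost at the oxygen on C6, and then to the charges on the three atoms that these bonds share between them. Set side by side, the two members are about the same in the share of its change in bond order that O5-C4 has made, the share of its change in bond order that O9-C4 has made, the charge on O5, the charge on O9 and the charge on C4, all at the transition state. As for the place of the saddle point on the path, the transition state is central in both members.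

That leaves the end of the step. In each product, `C[C:4](=O)[O:5]/[C:8](C)=[C:1](\[CH:6]=[O:9])c1ccncc1` and `C[C:4](=O)[O:5]/[C:8](C)=[C:1](\[CH:6]=[O:9])CC#N`, the acetyl group stands on O5, and O9 is the carbonyl oxygen on C6. For these two ends, the reaction energy in electronic energy between the separate, relaxed molecules of the two sides at ωB97M-V/def2-TZVP//B3LYP-D3(BJ)/def2-SVP in the gas phase for the cyanomethyl member, 3.8 kcal/mol, is higher than that for the 4-pyridyl member, 2.2 kcal/mol.

Beside the barriers already given stands a second pair: the barrier in electronic energy above the reactant at its lowest located minimum at B3LYP-D3(BJ)/def2-SVP in the gas phase for the cyanomethyl member, 18.0 kcal/mol, is higher than that for the 4-pyridyl member, 15.6 kcal/mol.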